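`N[O:1][C:9](=[O:8])/[C:3](N)=[N:2]/O`

Student: How high is the barrier of this rearrangement, and what does each level of theory give for it?

Tutor: Begin with the ring of atoms in which the bonds change. At the saddle point the reacting atoms O1, N2, C3 and C9 form a ring of four atoms. Now read the step off the structures. The reactant is `N[O:1][C:9](=[O:8])/[C:3](N)=[N:2]/O`. In it O1 carries an amino group and is bonded to the carbonyl carbon C9. C9 is joined to C3, and C3 holds an amino group and a double bond to N2, which bears a hydroxyl group. The product is `N[O:1][N:2](O)[C:3](N)=[C:9]=[O:8]`. O1 has moved from carbon to nitrogen: O1-N2 forms and C9-O1 breaks. Within the same step C3-N2 drops to a single bond and C9-C3 rises to a double bond, so C9 ends with two double bonds, one to C3 and one to O8.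

What does it cost to pass through that ring? An energy needs a convention, and here it is: what follows is electronic energy at B3LYP-D3(BJ)/def2-SVP in the gas phase wherever nothing else is named, with each barrier counted from the minimum at the reactant end of the path. The saddle point and the minima on both sides of it were optimised at B3LYP-D3(BJ)/def2-SVP, and every other level is a single point on those geometries. For the climb itself, on the geometries optimised at B3LYP-D3(BJ)/def2-SVP, the saddle point's and those of the minima on both sides, the barrier in electronic energy above the minimum at the reactant end of the path in the gas phase comes to 88.4 kcal/mol at B3LYP-D3(BJ)/def2-SVP, 88.5 kcal/mol at B3LYP/def2-SVP, 97.4 kcal/mol at M06-2X/def2-TZVP and 93.3 kcal/mol at ωB97M-V/def2-TZVP.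

Which part of that number belongs to the dispersion term? The answer comes from the calculation without the term: at B3LYP-D3(BJ)/def2-SVP, in electronic energy, the D3(BJ) dispersion term moves the barrier, counted from the minimum at the reactant end of the path, by 0.2 kcal/mol, which counts as about the same.

Next come the two levels with the other basis set. For one of them, going from B3LYP-D3(BJ)/def2-SVP to M06-2X/def2-TZVP//B3LYP-D3(BJ)/def2-SVP, in electronic energy in the gas phase, raises the barrier, counted from the minimum at the reactant end of the path, by 9.1 kcal/mol. For the other, going from B3LYP-D3(BJ)/def2-SVP to ωB97M-V/def2-TZVP//B3LYP-D3(BJ)/def2-SVP, in electronic energy in the gas phase, raises the barrier, counted from the minimum at the reactant end of the path, by 4.9 kcal/mol.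

And where does the product lie? The geometry's own level has a reaction energy of 76.7 kcal/mol in electronic energy between the minima at the two ends of the path at B3LYP-D3(BJ)/def2-SVP in the gas phase. The single points give a reaction energy of 76.5 kcal/mol in electronic energy between the minima at the two ends of the path at B3LYP/def2-SVP//B3LYP-D3(BJ)/def2-SVP in the gas phase. Then comes a reaction energy of 75.2 kcal/mol in electronic energy between the minima at the two ends of the path at M06-2X/def2-TZVP//B3LYP-D3(BJ)/def2-SVP in the gas phase. The remaining level puts the product at a reaction energy of 74.6 kcal/mol in electronic energy between the minima at the two ends of the path at ωB97M-V/def2-TZVP//B3LYP-D3(BJ)/def2-SVP in the gas phase.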